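`COc1ccc([C:9](=[CH2:6])[CH2:1][O:5][C:4](SC)=[S:7])cc1`

The ring in which the bonds change at the saddle point holds six atoms, and around it they run S7, C4, O5, C1, C9, C6. Its shape is a chair. What do these six atoms do between the two ends of the step? The drawn structures say it: `COc1ccc([C:9](=[CH2:6])[CH2:1][O:5][C:4](SC)=[S:7])cc1>>COc1ccc([C:9]([CH2:6][S:7][C:4](SC)=[O:5])=[CH2:1])cc1`.

Which bonds have to change? Start with the carbon chain. On the left, C9 carries a double bond to the methylene end C6, and its other neighbour in the chain is C1, which holds O5. On the right, C1 is the methylene end and C6 holds S7. Now the carbon C4. On the left it has a double bond to sulfur and a single bond to oxygen; on the right the two have changed places. The para-methoxyphenyl group stays on C9, and the methylthio group stays on C4.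

Bond by bond, then: S7-C6 forms and O5-C1 breaks. C4-O5 rises to a double bond, and S7-C4 drops to a single bond. C1-C9 rises to a double bond, and C9-C6 drops to a single bond. As drawn, from left to right, this step is a concerted [3,3] rearrangement of an O-allylic thiono compound to the S-allylic thiolo compound.

On which structures do the energies rest? The saddle point and the minima on both sides were optimised at B3LYP-D3(BJ)/def2-SVP in the gas phase. The levels B3LYP-D3(BJ)/def2-TZVP, M06-2X/def2-TZVP and ωB97X-D/6-311+G(d,p) are single points on those geometries. Two questions are open. What does each of these levels do to the barrier? And what reaction energy does each give? What follows is electronic energy at B3LYP-D3(BJ)/def2-SVP in the gas phase wherever nothing else is named, with each barrier counted from the reactant at its lowest located minimum.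

Take the barrier, and begin with the level that shares its functional with the level of the geometry. Going from B3LYP-D3(BJ)/def2-SVP to B3LYP-D3(BJ)/def2-TZVP//B3LYP-D3(BJ)/def2-SVP, in electronic energy in the gas phase, lowers the barrier, counted from the reactant at its lowest located minimum, by 1.8 kcal/mol. Next comes a level with another functional and the same basis set as the one just named. Going from B3LYP-D3(BJ)/def2-SVP to M06-2X/def2-TZVP//B3LYP-D3(BJ)/def2-SVP, in electronic energy in the gas phase, raises the barrier, counted from the reactant at its lowest located minimum, by 4.9 kcal/mol. The remaining level has a functional and a basis set of its own. Going from B3LYP-D3(BJ)/def2-SVP to ωB97X-D/6-311+G(d,p)//B3LYP-D3(BJ)/def2-SVP, in electronic energy in the gas phase, raises the barrier, counted from the reactant at its lowest located minimum, by 4.3 kcal/mol.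

With the shifts told, how high is the barrier at each level? On the geometries optimised at B3LYP-D3(BJ)/def2-SVP, the saddle point's and those of the minima on both sides, the barrier in electronic energy above the reactant at its lowest located minimum in the gas phase comes to 26.1 kcal/mol at B3LYP-D3(BJ)/def2-SVP, 24.3 kcal/mol at B3LYP-D3(BJ)/def2-TZVP, 31.0 kcal/mol at M06-2X/def2-TZVP and 30.4 kcal/mol at ωB97X-D/6-311+G(d,p).

What lies in energy between the two ends of the step? The calculation assigns the step a -13.1 kcal/mol reaction energy in electronic energy between the separate, relaxed molecules of the two sides at B3LYP-D3(BJ)/def2-SVP in the gas phase. Next stands a -15.3 kcal/mol reaction energy in electronic energy between the separate, relaxed molecules of the two sides at B3LYP-D3(BJ)/def2-TZVP//B3LYP-D3(BJ)/def2-SVP in the gas phase. Then comes a -13.2 kcal/mol reaction energy in electronic energy between the separate, relaxed molecules of the two sides at M06-2X/def2-TZVP//B3LYP-D3(BJ)/def2-SVP in the gas phase, and the series closes with a -14.4 kcal/mol reaction energy in electronic energy between the separate, relaxed molecules of the two sides at ωB97X-D/6-311+G(d,p)//B3LYP-D3(BJ)/def2-SVP in the gas phase.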